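`[CH:8]#[N+:4][O-:1].CC(C)(C)[C:9](c1ncco1)=[S:2]>>CC(C)(C)[C@:9]1(c2ncco2)[O:1][N:4]=[CH:8][S:2]1`

`[CH:8]#[N+:4][O-:1].CC[C:9](C(C)(C)C)=[S:2]>>CC[C@:9]1(C(C)(C)C)[O:1][N:4]=[CH:8][S:2]1`

The two reactions shown share their class: either one, taken from left to right as drawn, is a 1,3-dipolar cycloaddition of a nitrile oxide to a thiocarbonyl group.

The oxazol-2-yl member and the ethyl member share one left-hand molecule, the nitrile oxide, in which C8 carries a hydrogen and a triple bond to N4, with a formal positive charge on N4 and a formal negative charge on O1. The second left-hand molecule of each member holds the thiocarbonyl group, a double bond S2-C9, and a tert-butyl group on C9. The right-hand side of each member is one molecule, built around a ring of five atoms: C9, O1, N4, C8 and S2. Two bonds form, C8-S2 and O1-C9, and these close the ring. S2-C9 drops to a single bond, C8-N4 stands as a double bond on the right-hand side, and the formal charges on N4 and O1 are gone. The one group changed from member to member stands on C9, an atom whose bonds change. In the oxazol-2-yl member it is an oxazol-2-yl ring, joined through the ring carbon between its oxygen and nitrogen; in the ethyl member it is an ethyl group, joined through its methylene carbon. On the left-hand side, C9 bears this group, the tert-butyl group and S2; on the right-hand side, it bears both groups, S2 and O1.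

Lower means further towards the negative; at 1.0 kcal/mol or less apart, two reaction energies are too close to call; structures are not part of the comparison: reactants and products are those optimised at B3LYP-D3(BJ)/def2-SVP for both levels; both reaction energies are defined alike: the difference between the separate, relaxed molecules of the two sides, with the left-hand side subtracted; the reaction energies compared are electronic ones, for the gas phase.

The oxazol-2-yl member's reaction energy at M06-2X/def2-TZVP amounts to -42.2 kcal/mol, the ethyl member's to -45.8 kcal/mol; the difference comes to 3.6 kcal/mol, and the lower value belongs to the ethyl member.

Taken at ωB97M-V/def2-TZVP, the reaction energy is -45.6 kcal/mol in the oxazol-2-yl member's case and -48.3 kcal/mol in the ethyl member's, so that the ethyl member lies 2.7 kcal/mol lower.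

The difference, the ethyl member's reaction energy less the oxazol-2-yl member's, is itself a reaction energy: that of a formal exchange, the ethyl member's reaction run forwards and the oxazol-2-yl member's run backwards.

From M06-2X/def2-TZVP to ωB97M-V/def2-TZVP, -3.4 kcal/mol is the shift of the oxazol-2-yl member's reaction energy and -2.5 kcal/mol that of the ethyl member's; the difference between the two changes by 0.9 kcal/mol, from -3.6 kcal/mol to -2.7 kcal/mol.

The count for this class covers 83 pairs built from 59 reactions: the median sizes are 3.0 kcal/mol for the shift of a reaction energy and 0.9 kcal/mol for the change of a difference; in eight pairs out of ten the change stays at 1.2 kcal/mol or less; of 56 pairs with a lower member at M06-2X/def2-TZVP, that member is still the lower at ωB97M-V/def2-TZVP in 53, the other one in none, and the call is too close in 3; that count includes this pair.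

On a further pair from this class, no correction is applied: the difference at M06-2X/def2-TZVP is taken over at ωB97M-V/def2-TZVP, and eight times out of ten that misses by 1.2 kcal/mol or less; in 53 of the 56 ranked pairs the lower member stays the same; single reaction energies are shifted at least twice as much, 3.0 kcal/mol against 0.9 kcal/mol in the median; what is measured is the change of level, not the error of either level.

Held against that rule, this pair's difference changes by 0.9 kcal/mol, within the rule's 1.2 kcal/mol; the ethyl member stays the lower member, at M06-2X/def2-TZVP and at ωB97M-V/def2-TZVP.

How often such an estimate holds was counted on some computed cases of the class; for further cases it may hold less often.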